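Here is the step as drawn: `COC(=O)C[C-:1]([N+:8]#[C:9]C)[CH:4]=[C:6](C)[CH3:7]>>COC(=O)C[C:1](/[N:8]=[CH:9]/C)=[CH:4]/[C:6](C)=[CH2:7]`. On the left, C1 carries the formal negative charge and three groups: N8, a methylene group leading to the methyl ester, and the vinyl carbon C4. N8 carries the formal positive charge and is triple-bonded to C9, which bears a methyl group. C4 is double-bonded to C6, and C6 bears two methyl groups, of which C7 is the one holding H7. As drawn, from left to right, this step is a [1,6] shift of hydrogen from a methyl group, cis to the dipole on the far carbon of the vinyl group, to the nitrile carbon of a C-vinyl nitrile ylide, giving a 2-azatriene.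

The H7-C7 bond breaks and the H7-C9 bond forms in the same step. C7-C6 rises to a double bond, C4-C1 rises to a double bond, C6-C4 drops to a single bond, and N8-C9 drops to a double bond. The right side of the drawing carries no formal charges.

How high is the climb for H7? One saddle point can be quoted as several numbers, so which kind of energy stands behind each of them? From which point does the count start? And where does the step end up in energy?

For what follows, the level is ωB97M-V/def2-TZVP//B3LYP-D3(BJ)/def2-SVP in the gas phase, the energies are given in electronic energy and a barrier is counted from the reactant at its lowest located minimum, unless something else is named. For moving H7 across, the calculation finds a 14.4 kcal/mol barrier in electronic energy above the reactant at its lowest located minimum at ωB97M-V/def2-TZVP//B3LYP-D3(BJ)/def2-SVP in the gas phase.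

Now the kinds of energy, one at a time. Zero-point energy is the vibrational energy a molecule keeps even in its lowest state. Counting it, the step has a 12.1 kcal/mol barrier in electronic energy with zero-point energy above the reactant at its lowest located minimum at ωB97M-V/def2-TZVP//B3LYP-D3(BJ)/def2-SVP in the gas phase. Turning to enthalpy, the step shows an 11.3 kcal/mol barrier in enthalpy above the reactant at its lowest located minimum at ωB97M-V/def2-TZVP//B3LYP-D3(BJ)/def2-SVP in the gas phase. Free energy with the plain harmonic treatment comes out as a 13.6 kcal/mol barrier in free energy (harmonic, 1 atm) above the reactant at its lowest located minimum at ωB97M-V/def2-TZVP//B3LYP-D3(BJ)/def2-SVP in the gas phase. With the other standard state, the calculation has a 13.6 kcal/mol barrier in free energy (harmonic, 1 M) above the reactant at its lowest located minimum at ωB97M-V/def2-TZVP//B3LYP-D3(BJ)/def2-SVP in the gas phase. The treatment of the low modes comes next, and here the step has a 13.0 kcal/mol barrier in free energy (low modes after Grimme, 1 atm) above the reactant at its lowest located minimum at ωB97M-V/def2-TZVP//B3LYP-D3(BJ)/def2-SVP in the gas phase. The other standard state brings a 13.0 kcal/mol barrier in free energy (low modes after Grimme, 1 M) above the reactant at its lowest located minimum at ωB97M-V/def2-TZVP//B3LYP-D3(BJ)/def2-SVP in the gas phase.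

All of these start from the reactant at its lowest located minimum. The minimum at the reactant end of the path is a starting point of its own, and counting from there gives a 14.4 kcal/mol barrier in electronic energy above the minimum at the reactant end of the path at ωB97M-V/def2-TZVP//B3LYP-D3(BJ)/def2-SVP in the gas phase.

Where does the step lead? The product is `C=C(C)/C=C(CC(=O)OC)\N=C\C`. The step has a reaction energy that comes to -24.3 kcal/mol in electronic energy between the minima at the two ends of the path at ωB97M-V/def2-TZVP//B3LYP-D3(BJ)/def2-SVP in the gas phase. It shows a reaction energy that comes to -17.8 kcal/mol in electronic energy between the minima at the two ends of the path at B3LYP-D3(BJ)/def2-SVP in the gas phase.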